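I make compounds like this one, so I read the drawing before any number: `N#Cc1cccc([N:1]=[N+:2]=[N-:8])c1.COC[C:6]#[CH:3]>>COC[c:6]1[n:8][n:2][n:1](-c2cccc(C#N)c2)[cH:3]1`. One molecule is the azide, a chain of N1, N2 and N8. N1 carries the benzene ring, and that ring has a cyano group in the meta position to N1. The azide is drawn with a positive charge on N2 and a negative charge on N8, and N8 carries no group at all. The other molecule is a terminal alkyne, with C3 and C6 joined by a triple bond. C3 is the end carbon and carries its hydrogen. C6 carries a methoxymethyl group, so the ether oxygen stands one carbon away from C6. In the product as drawn, C3 is bonded to N1 and C6 is bonded to N8. Those are the two bonds that form, N1-C3 and N8-C6. The aryl group stays on N1, the methoxymethyl group stays on C6, and the cyano group comes through as drawn. The product holds a five-membered ring of three nitrogens and two carbons.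

As drawn, from left to right, this step is a 1,3-dipolar cycloaddition of an azide to an alkyne.

Now to the calculation. Energies are given in electronic energy at B3LYP-D3(BJ)/def2-SVP in the gas phase and a barrier is counted from the complex of the two partners, unless something else is named. The bond orders are of Wiberg's kind, in the IAO basis and the charges are IAO charges.

The atoms to watch are N1 and C3, then N8 and C6: once 4% of the stretch of the path in which the bonds change lies behind, the electronic energy at B3LYP-D3(BJ)/def2-SVP in the gas phase has come to 13.2 kcal/mol above the complex of the two partners; N1-C3 measures 2.47 Å (bond order 0.08), N8-C6 measures 2.51 Å (0.08).

Where does the transition state lie? The transition state comes at 31% of the stretch of the path in which the bonds change.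

How high is the barrier there? The calculation gives an 18.2 kcal/mol barrier at B3LYP-D3(BJ)/def2-SVP in the gas phase, in electronic energy, above the complex of the two partners. Beside it stands a 22.7 kcal/mol barrier at ωB97M-V/def2-TZVP//B3LYP-D3(BJ)/def2-SVP in the gas phase, in electronic energy, above the complex of the two partners.

How far have the two new bonds come there? The two forming bonds have made 22% of their change in bond order at the transition state, on average: by that measure (under 40% early, over 60% late) it is early; where it lies on the way, in per cent of the stretch, is another measure.

At that same spot, N1 and C3, then N8 and C6, are again the atoms to read: once 31% of the stretch of the path in which the bonds change lies behind, the electronic energy at B3LYP-D3(BJ)/def2-SVP in the gas phase has come to 18.2 kcal/mol above the complex of the two partners; N1-C3 measures 2.24 Å (bond order 0.26), N8-C6 measures 2.13 Å (0.31).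

The point at 31% of that stretch is not the path's end: its energy stands 85.0 kcal/mol above the minimum at the product end of the path. The step as a whole comes with a reaction energy of -66.8 kcal/mol at B3LYP-D3(BJ)/def2-SVP in the gas phase, in electronic energy, between the minima at the two ends of the path.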